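`c1ccc(O[C@H:2]([CH2:8][CH:1]=[CH2:9])[CH:3]=[CH2:6])cc1>>c1ccc(O/[CH:2]=[CH:3]/[CH2:6][CH2:9][CH:1]=[CH2:8])cc1`

`O=[N+]([O-])[C@H:2]([CH2:8][CH:1]=[CH2:9])[CH:3]=[CH2:6]>>O=[N+]([O-])/[CH:2]=[CH:3]/[CH2:6][CH2:9][CH:1]=[CH2:8]`

Read from left to right, both reactions drawn here are of one class: each is a Cope rearrangement.

What stays the same in both reactions is an open chain of six carbons, running C9, C1, C8, C2, C3, C6. In each reactant, C9-C1 and C3-C6 are double bonds at the two ends of the chain, and the two inner carbons are saturated: C8 is a methylene carbon, and C2 is a stereocentre bearing one hydrogen. In both reactions C9-C6 forms and C8-C2 breaks, while the drawing moves the double bonds: C9-C1 drops to a single bond, C3-C6 drops to a single bond, C1-C8 rises to a double bond and C2-C3 rises to a double bond.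

The one group that is changed sits on C2, an atom that loses a bond. In the phenoxy member it is a benzene ring joined to C2 through oxygen; in the nitro member it is a nitro group joined to C2 through nitrogen. Each product is again an open chain of the six carbons, now with a terminal double bond C1-C8 and an inner double bond C2-C3, drawn trans. The changed group stays on C2, which is now a doubly bonded carbon at the end of the chain, and the stereocentre is gone.

No structure is optimised anew for either level: the geometries are those of B3LYP-D3(BJ)/def2-SVP; all barriers here are electronic energies in the gas phase; the two barriers have the same kind of zero: the reactant at its lowest located minimum; gaps of 1.0 kcal/mol or less are left uncalled.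

At B3LYP/def2-SVP the calculation gives 34.2 kcal/mol for the phenoxy member and 33.1 kcal/mol for the nitro member; between the two lies a gap of 1.1 kcal/mol, the nitro member being the lower.

At B3LYP-D3(BJ)/def2-SVP the barrier is 31.8 kcal/mol for the phenoxy member and 30.6 kcal/mol for the nitro member; between the two lies a gap of 1.2 kcal/mol, the nitro member being the lower.

With the change of level the phenoxy member's barrier moves by -2.4 kcal/mol and the nitro member's by -2.5 kcal/mol; with its sign, as the nitro member's barrier less the phenoxy member's, the gap reads -1.1 kcal/mol and then -1.2 kcal/mol: a move of 0.1 kcal/mol.

With 249 pairs of 192 reactions of this class counted, a gap moves by 0.5 kcal/mol in the median where a barrier moves by 2.7 kcal/mol (sizes alone), and by 0.9 kcal/mol or less in eight pairs of ten; 152 of the pairs have a gap that is called at B3LYP/def2-SVP: at B3LYP-D3(BJ)/def2-SVP the order is kept in 130 of these, turned round in 1 and too close to call in 21; the count takes in this pair too.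

Turning to a further pair of the class, the gap at B3LYP/def2-SVP carries over to B3LYP-D3(BJ)/def2-SVP as it is, within 0.9 kcal/mol in eight cases of ten; a barrier by itself moves by 2.7 kcal/mol in the median, at least twice as far as a gap (0.5 kcal/mol); none of these numbers says how accurate either level is.

Worked on this pair: a move of 0.1 kcal/mol, within the allowance of 0.9 kcal/mol; the order of the two holds, with the nitro member the lower at B3LYP/def2-SVP as at B3LYP-D3(BJ)/def2-SVP.

How often such an estimate holds was counted on some computed cases of the class; for further cases it may hold less often.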